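How far apart do the two calculations put the barrier of this hydrogen shift, and what do I allow for on the next step of its kind?

Let us begin with the drawing, `Clc1ccc(/[N:7]=[CH:9]/[CH:5]=[CH:4]\[CH3:6])cc1>>Clc1ccc([NH:7]/[CH:9]=[CH:5]\[CH:4]=[CH2:6])cc1`, and with the groups on its reacting atoms. N7 carries a para-chlorophenyl ring and a double bond to C9. C9 bears one hydrogen and is joined to C5, C5 is double-bonded to C4, and C4 carries the methyl carbon C6, whose three hydrogens include H6. As drawn, from left to right, this step is a [1,5] sigmatropic shift of hydrogen from a methyl group, cis to the imine carbon and facing the lone pair of nitrogen, to the nitrogen of a 1-azadiene, giving a dienamine. Two bonds to hydrogen change: H6-C6 breaks and H6-N7 forms. The atoms C6, C4, C5, C9 and N7 make up the chain between these two ends, and the drawn bonds along it change as well. C9-N7 drops to a single bond, C5-C9 rises to a double bond, C4-C5 drops to a single bond, and C6-C4 rises to a double bond. In the product, N7 bears the former H6, the para-chlorophenyl ring and C9, and C6 is a methylene end.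

Counted from the reactant at its lowest located minimum: electronic energies, gas phase, geometries from B3LYP-D3(BJ)/def2-SVP throughout. At B3LYP-D3(BJ)/def2-SVP this step's barrier is 26.5 kcal/mol, at ωB97M-V/def2-TZVP 30.9 kcal/mol: a move by +4.4 kcal/mol. Computed alike, 193 steps of its class show a median move of +4.1 kcal/mol; eight of ten are found in the span from +3.4 kcal/mol to +4.7 kcal/mol: this step lies inside that span. For a next step of this class computed alike, add the class's median to its barrier at B3LYP-D3(BJ)/def2-SVP and allow 0.7 kcal/mol either way for the barrier at ωB97M-V/def2-TZVP: of the steps counted, eight of ten or more bear that out. The bare distance between this step's two barriers is 4.4 kcal/mol; the sum with the median is 30.6 kcal/mol, 0.3 kcal/mol the distance left: within the allowance. This step is one of the 193 steps counted.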